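How high is the barrier for this ring to lose carbon dioxide, and how far have its two breaking bonds come at the saddle point?

Let us start with what the forecaster could see: the drawn structures, the bonds that change, the level, the medium and the question asked. It could see no number of the calculation, so every energy, length and bond order was still closed to it.

The reactant is `O=[C:3]1[CH2:1][C:6](c2ncco2)=[CH:7][CH2:4][O:5]1`, a six-membered ring made of C3, C1, C6, C7, C4 and O5. C3 carries the carbonyl oxygen, and C6 carries the oxazolyl group. The products are `O=[C:3]=[O:5]` and the diene `[CH2:4]=[CH:7][C:6](=[CH2:1])c1ncco1`. Reading across the arrow, C1-C3 and C4-O5 break. C1-C6 and C7-C4 each rise to a double bond, O5-C3 rises to a double bond, and C6-C7 drops to a single bond. Notice what stays joined. C3 and O5 leave as carbon dioxide, and C1, C6, C7 and C4 remain as the four-carbon chain of the diene.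

Now follow the forecaster's reasoning. The forecaster reasoned that the ring would split in a cycloreversion of the kind that expels carbon dioxide. It argued that such a reaction would require strong heating, and it guessed a barrier from that. Both breaking bonds were expected to be clearly stretched at the transition state. The forecaster reasoned that loosening C1-C3 would build the diene half that benefits from conjugation with the oxazolyl group. It expected C1-C3 to be the longer of the two at the transition state, with C4-O5 somewhat shorter. The forecaster judged that the product side would lie much lower in energy, and it concluded that the transition state should not be late. The forecaster pictured a central transition state with the new pi bonds only partly formed.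

Keep those guesses in mind, and let us go through the calculation in the order a student would ask. A word on the convention comes along with the height of the climb: energies are given in electronic energy at ωB97M-V/def2-TZVP//B3LYP-D3(BJ)/def2-SVP in the gas phase, unless something else is named, and a barrier is counted from the reactant at its lowest located minimum.

For the climb itself, keeping the structures of the saddle point and of the minima on both sides as B3LYP-D3(BJ)/def2-SVP gave them, the barrier in electronic energy above the reactant at its lowest located minimum in the gas phase is 39.4 kcal/mol at B3LYP-D3(BJ)/def2-SVP, 39.0 kcal/mol at B3LYP/6-31G(d), 36.4 kcal/mol at B3LYP-D3(BJ)/def2-TZVP, 42.4 kcal/mol at PBE0-D3(BJ)/def2-TZVP and 45.9 kcal/mol at ωB97M-V/def2-TZVP. The blind forecast of 36.0 kcal/mol for the barrier in electronic energy above the reactant at its lowest located minimum at ωB97M-V/def2-TZVP//B3LYP-D3(BJ)/def2-SVP in the gas phase lies 9.9 kcal/mol under the calculated value.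

Next comes the energy of the whole step, where the calculation arrives at a reaction energy of 4.3 kcal/mol in electronic energy between the separate, relaxed molecules of the two sides at ωB97M-V/def2-TZVP//B3LYP-D3(BJ)/def2-SVP in the gas phase.

Now the geometry. Take the carbon-carbon bond that has to go. The optimised reactant has C1-C3 measuring 1.52 Å at the reactant end of the path, and the saddle point has C1-C3 measuring 1.74 Å at the transition state. The forecast of 2.18 Å for C1-C3 is 0.44 Å longer than the calculated value.

Turn then to the carbon-oxygen bond on the other side of the ring. Here the reactant shows C4-O5 measuring 1.43 Å at the reactant end of the path, and the saddle point shows C4-O5 measuring 2.21 Å at the transition state. The forecast of 2.05 Å for C4-O5 is 0.16 Å shorter than the calculated value.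

The next question is how much of each bond remains at the saddle point. To be clear on terms, by bond order is meant the Wiberg bond order in the IAO basis, by charge the IAO charge, at B3LYP-D3(BJ)/def2-SVP. The bond order of C1-C3 at the transition state, 0.65, is larger than that of C4-O5, 0.27. Around the ring, the saddle point has C1-C6 with a bond order of 1.23 at the transition state, C7-C4 with a bond order of 1.53 and O5-C3 with a bond order of 1.50. The link inside the diene appears as C6-C7 with a bond order of 1.34.

The atoms of the two breaking bonds can be looked at one by one. The oxygen has a charge of -0.33 e on O5 at the reactant end of the path and then a charge of -0.44 e on O5 at the transition state. Its carbon partner has a charge of -0.05 e on C4 at the reactant end of the path and then a charge of -0.10 e on C4 at the transition state. The carbonyl carbon has a charge of 0.52 e on C3 at the reactant end of the path and then a charge of 0.53 e on C3 at the transition state. The carbon at the other end of that bond has a charge of -0.32 e on C1 at the reactant end of the path and then a charge of -0.32 e on C1 at the transition state.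

That leaves the question of how far each bond has come on the scale of its own change. C1-C3 has made 32% of its change in bond order, and C4-O5 has made 71% of its change in bond order. C4-O5 is further along than C1-C3 at the transition state, and along the path C4-O5 changes before C1-C3. Along the path the bonds change in one stage. For the saddle point as a whole, the two breaking bonds have made 52% of their change in bond order on average at the transition state. The blind forecast that the transition state would be central holds: the saddle point is central.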